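Student: People quote "the barrier" of a step as if it were one number, so which number is it for this reaction?

Let us start with the bonds in `CC(=O)O/[CH:4]=[CH:8]\[CH:7]=[CH2:9].c1coc([CH:2]=[O:3])n1>>CC(=O)O[C@@H:4]1[CH:8]=[CH:7][CH2:9][C@H:2](c2ncco2)[O:3]1`: C9-C2 forms and C4-O3 forms. Nothing in the drawing has to be broken completely. C2-O3 drops to a single bond, C8-C4 drops to a single bond and C9-C7 drops to a single bond, while C7-C8 rises to a double bond. Read along the chain C4, C8, C7, C9: its two end atoms are the ones that take new bonds, and C4 also carries the ester oxygen. The other partner brings C2 and O3, an aldehyde group on a five-membered ring that holds nitrogen and oxygen.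

As drawn, from left to right, this step is a hetero-Diels-Alder reaction of a diene with a heterodienophile.

At the transition state, the reacting atoms form a ring of six atoms, and this path is the exo one.

Now to your question. How high is that saddle point? Which kind of energy is meant, counted from which zero, and computed with which method? Here are our choices: the level is ωB97M-V/def2-TZVP//B3LYP-D3(BJ)/def2-SVP in the gas phase, the energies are given in electronic energy and a barrier is counted from the separated molecules, unless something else is named.

With those choices in place, the step has a 22.3 kcal/mol barrier at ωB97M-V/def2-TZVP//B3LYP-D3(BJ)/def2-SVP in the gas phase, in electronic energy, above the separated molecules.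

What happens if we keep the structures and change only the method for the energy? On the geometries optimised at B3LYP-D3(BJ)/def2-SVP, the saddle point's and those of the minima on both sides, the barrier in electronic energy above the separated molecules in the gas phase comes to 16.4 kcal/mol at B3LYP-D3(BJ)/def2-SVP, 21.2 kcal/mol at M06-2X/6-311+G(d,p), 23.0 kcal/mol at M06-2X/def2-TZVP, 14.7 kcal/mol at PBE0-D3(BJ)/def2-SVP and 22.3 kcal/mol at ωB97M-V/def2-TZVP.

You can also read these values as shifts from the method that produced the geometries. Take the first comparison: with B3LYP-D3(BJ)/def2-SVP as the reference, M06-2X/6-311+G(d,p)//B3LYP-D3(BJ)/def2-SVP gives a barrier, counted from the separated molecules, that is 4.8 kcal/mol higher, in electronic energy in the gas phase. The second keeps the same reference: with B3LYP-D3(BJ)/def2-SVP as the reference, M06-2X/def2-TZVP//B3LYP-D3(BJ)/def2-SVP gives a barrier, counted from the separated molecules, that is 6.6 kcal/mol higher, in electronic energy in the gas phase. The third starts from that reference again: with B3LYP-D3(BJ)/def2-SVP as the reference, PBE0-D3(BJ)/def2-SVP//B3LYP-D3(BJ)/def2-SVP gives a barrier, counted from the separated molecules, that is 1.7 kcal/mol lower, in electronic energy in the gas phase.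

Finally, where does the step lead? The drawn product, `CC(=O)O[C@@H:4]1[CH:8]=[CH:7][CH2:9][C@H:2](c2ncco2)[O:3]1`, has a six-membered ring made of C4, C8, C7, C9, C2 and O3.

The calculation finds a -19.3 kcal/mol reaction energy at B3LYP-D3(BJ)/def2-SVP in the gas phase, in electronic energy, between the minima at the two ends of the path.

The step ends with a -25.5 kcal/mol reaction energy at ωB97M-V/def2-TZVP//B3LYP-D3(BJ)/def2-SVP in the gas phase, in electronic energy, between the minima at the two ends of the path.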